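What barrier, what lengths for the forming bonds and what kind of transition state does the calculation give for this step, set against a forecast made from the structures alone?

The forecaster saw the drawn structures, the bonds that change, the level and the medium; it saw no number of the calculation. The step as drawn is `C/[C:5](CC#N)=[S+:4]\[O-:3].COC(=O)[CH:6]=[CH2:2]>>COC(=O)[C@H:6]1[C@@:5](C)(CC#N)[S:4][O:3][CH2:2]1`. The step drawn here, read from left to right, is a 1,3-dipolar cycloaddition of a sulfine (a thiocarbonyl oxide) to an alkene. Partner A is `C/[C:5](CC#N)=[S+:4]\[O-:3]`, which bears O3, S4 and C5, and partner B is `[CH2:2]=[CH:6]C(=O)OC`, which bears C2 and C6. Two bonds form, C5-C6 and O3-C2, and they close a five-membered ring of C2, O3, S4, C5 and C6. C5-S4 and C6-C2 each drop to a single bond. C5 carries a methyl group and a cyanomethyl group, C6 carries the ester group, and C2 is a bare methylene end. The transition state treated in the calculation is endo, with the ester carbonyl group s-cis to the reacting C6-C2 double bond, and its reacting atoms form a ring of five atoms.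

The forecaster reasoned that the ester group would pull electron density out of the alkene and make it a good partner for the dipole. It thought that sulfines would be modest dipoles. The forecaster argued that the new quaternary centre at C5 would raise the cost. It expected the step to release energy. From these points it guessed a figure for the barrier. C5-C6 was thought to be the more reluctant bond because it would join two substituted carbons. The forecaster reasoned that O3-C2 would go to the open methylene end. It guessed a longer separation for C5-C6 than for O3-C2. The forecaster pictured two long partial bonds and an alkene only slightly pyramidalized, and it concluded that the transition state would be early.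

The calculation starts from the saddle point itself. The path runs in one stage, and the saddle point has a single imaginary frequency of 417i cm-1. The optimised structure has C5-C6 at 2.39 Å at the transition state. The forecast of 2.35 Å for C5-C6 was 0.04 Å too short, which counts as a hit. The carbon-oxygen contact stands at O3-C2 at 1.98 Å. The forecast of 2.05 Å for O3-C2 was 0.07 Å too long, which counts as a hit. For scale, the finished ring has C5-C6 at 1.56 Å at the product end of the path and O3-C2 at 1.41 Å.

The next question is what it costs to reach this structure. Energies are given in electronic energy at ωB97X-D/def2-TZVP//B3LYP-D3(BJ)/def2-SVP in the gas phase, unless something else is named, and a barrier is counted from the separated molecules. Across the whole step the calculation has a reaction energy of -28.9 kcal/mol in electronic energy between the separate, relaxed molecules of the two sides at ωB97X-D/def2-TZVP//B3LYP-D3(BJ)/def2-SVP in the gas phase. On the frontier orbitals, the gap from the HOMO of partner A to the LUMO of partner B at B3LYP-D3(BJ)/def2-SVP, 5.7 eV, is larger than the gap from the HOMO of partner B to the LUMO of partner A at B3LYP-D3(BJ)/def2-SVP, 5.2 eV. The cost of the saddle point comes apart into three terms: the 19.2 kcal/mol of electronic energy to distort partner A, the 8.0 kcal/mol of electronic energy to distort partner B and the electronic interaction energy of -19.2 kcal/mol between them add up to the barrier of 8.0 kcal/mol in electronic energy above the separated molecules at B3LYP-D3(BJ)/def2-SVP in the gas phase. For the height itself, on the geometries optimised at B3LYP-D3(BJ)/def2-SVP, the saddle point's and those of the minima on both sides, the barrier in electronic energy above the separated molecules in the gas phase comes to 8.0 kcal/mol at B3LYP-D3(BJ)/def2-SVP, 20.0 kcal/mol at B3LYP/6-31G(d), 8.2 kcal/mol at B3LYP-D3(BJ)/6-31G(d), 16.8 kcal/mol at ωB97X-D/6-311+G(d,p) and 22.7 kcal/mol at ωB97X-D/def2-TZVP. The blind forecast of 13.0 kcal/mol for the barrier in electronic energy above the separated molecules at ωB97X-D/def2-TZVP//B3LYP-D3(BJ)/def2-SVP in the gas phase was 9.7 kcal/mol too low.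

The last question is the look of the transition state. By bond order is meant the Wiberg bond order in the IAO basis, by charge the IAO charge, at B3LYP-D3(BJ)/def2-SVP. The two forming bonds show C5-C6 with a bond order of 0.30 at the transition state and O3-C2 with a bond order of 0.42. Among the bonds already present there are C5-S4 with a bond order of 1.32, C6-C2 with a bond order of 1.44 and S4-O3 with a bond order of 1.11. Of the stretching of the two forming bonds in the imaginary mode, C5-C6 makes up 46%, and of the stretching of the two forming bonds in the imaginary mode, O3-C2 makes up 54%. C5-C6 has made 31% of its change in bond order at the transition state, and O3-C2 has made 43% of its change in bond order. The two forming bonds have made 37% of their change in bond order on average. The blind forecast that the transition state would be early holds: the saddle point is early.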